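Look first at the groups on the reacting atoms in the reaction as drawn: `CC[C:9]#[N+:2][N-:8]C.Fc1ccc([C:1]#[CH:6])cc1>>CC[c:9]1[n:2][n:8](C)[cH:6][c:1]1-c1ccc(F)cc1`. As drawn, from left to right, this step is a 1,3-dipolar cycloaddition of a nitrile imine to an alkyne.

What do you see on the nitrile imine, `CC[C:9]#[N+:2][N-:8]C`? C9 carries an ethyl group and N8 a methyl group, and N2 stands between them, bonded to both. N2 bears the formal positive charge and N8 the formal negative charge. And on the alkyne, `Fc1ccc([C:1]#[CH:6])cc1`? C1 carries a phenyl ring with a fluorine para to the alkyne, while C6 is the terminal carbon and bears a hydrogen.

Which atoms meet? C9 meets C1 and N8 meets C6, so two bonds form: C9-C1 and N8-C6. What do you get? The product, `CC[c:9]1[n:2][n:8](C)[cH:6][c:1]1-c1ccc(F)cc1`, has a five-membered ring of C9, N2, N8, C6 and C1, and you can call it a pyrazole. C9-C1 is a ring bond, so the ethyl group and the fluorophenyl ring stand on neighbouring ring carbons.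

What about the two triple bonds on the left? C9-N2 and C1-C6 are each drawn as a triple bond there, and on the right each is a bond of the ring. And the formal charges? The product as drawn carries none. Now count the neighbours of the two nitrogens: N8 has three, namely N2, C6 and the methyl carbon, and N2 has two, namely N8 and C9.

No structure was relaxed in a solvent model: each such model acts on the gas-phase geometries as they are; barriers are told in electronic energy, at B3LYP-D3(BJ)/def2-SVP; barriers are heights above the separated molecules. This step's barrier is 3.4 kcal/mol in the gas phase and 5.5 kcal/mol in a conductor-like polarizable continuum model of acetonitrile: a change of +2.1 kcal/mol. In the class as counted, 341 steps, the barrier shifts by a median of +2.1 kcal/mol, in eight of ten steps by +1.3 kcal/mol to +3.1 kcal/mol; this step, itself counted, lies within that span. As for a further step of this class, the class's rule gives that step's barrier in the conductor-like model of acetonitrile as the one in the gas phase plus 2.1 kcal/mol, plus or minus 1.0 kcal/mol, the span's greatest distance from the median; no error of a continuum model is in that margin, only the spread of the shift. For the step at hand, 3.4 kcal/mol plus 2.1 kcal/mol gives 5.5 kcal/mol, the very value computed in the conductor-like model of acetonitrile, to the tenth; the barrier in the gas phase, left as it is, lies 2.1 kcal/mol from the value computed in the conductor-like model of acetonitrile.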